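Bonds to make and break in `C[S:7][O:2][CH2:3][C:9]#[C:1]c1cccc(C#N)c1>>C[S@:7](=[O:2])[C:1](c1cccc(C#N)c1)=[C:9]=[CH2:3]`: C1-S7 has to form and C3-O2 has to break. As drawn, from left to right, this step is a [2,3]-sigmatropic rearrangement of a propargylic sulfenate to an allenyl sulfoxide. The reactant is a neutral open chain with no charge drawn on any atom. S7 carries a methyl group and is singly bonded to O2, and O2 is singly bonded to C3, a methylene carbon with two hydrogens. C3 is attached to C9, and C9 is joined to C1 by a triple bond. C9 bears nothing beyond its two carbon neighbours. C1 bears a benzene ring, and that ring has a cyano group meta to the point of attachment. So the reacting atoms run S7, O2, C3, C9, C1 along one chain, with the methyl group and the aryl ring attached at its two ends. The new bond C1-S7 joins those two ends, and at the saddle point the reacting atoms form a ring of five atoms. C3-O2 breaks in the same step. C9-C3 rises to a double bond, C1-C9 drops to a double bond, and O2-S7 rises to a double bond. The methyl group and the aryl ring come through with none of their own bonds on the list of changes. In the product, S7 bears the methyl group, C1 and a terminal O2, and it is drawn with a defined configuration. C1 now bears S7 and the aryl ring, C9 stands between two double bonds, and C3 is a terminal methylene. Both barriers are electronic energies in the gas phase, counted from the reactant at its lowest located minimum, on geometries from B3LYP-D3(BJ)/def2-SVP. From B3LYP/def2-SVP to B3LYP-D3(BJ)/def2-SVP this step's barrier goes from 24.7 kcal/mol to 21.2 kcal/mol: by -3.5 kcal/mol. The class's own record, 65 steps computed alike: a median move of -2.3 kcal/mol, eight of ten from -4.0 kcal/mol to -0.8 kcal/mol: this step lies inside that span. A next step of this class computed alike: its barrier at B3LYP/def2-SVP plus the class's median, give or take 1.7 kcal/mol, is what to expect at B3LYP-D3(BJ)/def2-SVP: it held in eight of ten or more of these steps. This step's own sum, 22.4 kcal/mol, misses its barrier at B3LYP-D3(BJ)/def2-SVP by 1.2 kcal/mol: within the allowance; taken as it is, the barrier at B3LYP/def2-SVP misses that at B3LYP-D3(BJ)/def2-SVP by 3.5 kcal/mol; this step is one of the 65 steps counted.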